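Start with me at the reactant end of the path, with two molecules, each still intact. Here is the whole step as drawn, with labels on the reacting atoms: `[CH:4]#[N+:3][CH2-:8].CC(C)(C)O/[CH:6]=[CH:5]\C>>CC(C)(C)O[C@@H:6]1[CH:4]=[N:3][CH2:8][C@@H:5]1C`. The step drawn here, read from left to right, is a 1,3-dipolar cycloaddition of a nitrile ylide to an alkene.

Take the left-hand partner, `[CH:4]#[N+:3][CH2-:8]`. You read a chain of three heavy atoms: C4, which carries one hydrogen, then N3, then C8, which carries two. A triple bond joins C4 to N3, N3 bears the formal positive charge, and C8 bears the formal negative charge. Now the other partner, `CC(C)(C)O/[CH:6]=[CH:5]\C`. Its double bond runs between C6 and C5. C6 carries an oxygen with a tert-butyl group on it, and C5 carries a methyl group. Each of these two carbons also has one hydrogen.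

Now the right-hand side, `CC(C)(C)O[C@@H:6]1[CH:4]=[N:3][CH2:8][C@@H:5]1C`. Walk round the ring with me: C6, C4, N3, C8, C5, and back to C6. That is a five-membered ring, and you can count it on your fingers. Set it against the two reactants and you see what the drawing asks for. Two bonds form, C4-C6 and C8-C5. C6-C5 drops to a single bond. A double bond now joins C4 to N3, and the formal charges are gone. The oxygen stays on C6 and the methyl group stays on C5.

To follow the path you need two conventions. Unless something else is named, an energy here is an electronic energy at B3LYP-D3(BJ)/def2-SVP in the gas phase and a barrier is counted from the complex of the two partners. Bond orders are Wiberg bond orders in the IAO basis.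

Put your eye on two pairs of atoms now, C4 with C6 and C8 with C5. At 24% of the stretch of the path in which the bonds change, the electronic energy at B3LYP-D3(BJ)/def2-SVP in the gas phase is 14.0 kcal/mol above the complex of the two partners, with C4-C6 at 2.61 Å (bond order 0.17), C8-C5 at 2.38 Å (0.22).

Where does the transition state lie, and how high is it? The transition state comes at 31% of the stretch of the path in which the bonds change. The calculation gives a 14.6 kcal/mol barrier at B3LYP-D3(BJ)/def2-SVP in the gas phase, in electronic energy, above the complex of the two partners. Right beside that stands a 16.1 kcal/mol barrier at ωB97M-V/def2-TZVP//B3LYP-D3(BJ)/def2-SVP in the gas phase, in electronic energy, above the complex of the two partners.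

And how do you class this transition state, early or late? Early or late is judged here by the bond orders: on average the two forming bonds have come 27% of their way at the transition state (early under 40%, late over 60%), which makes it early; the place on the way, in per cent of the stretch, is a second measure. The path has a single stage.

Now go on along the path and look again at C4-C6 and C8-C5. At 96% of the stretch of the path in which the bonds change, the electronic energy at B3LYP-D3(BJ)/def2-SVP in the gas phase is 43.8 kcal/mol below the complex of the two partners, with C4-C6 at 1.79 Å (bond order 0.86), C8-C5 at 1.59 Å (0.97).

From the point at 96% of that stretch the energy has 15.4 kcal/mol yet to fall to the minimum at the product end of the path. The step comes out with a -59.2 kcal/mol reaction energy at B3LYP-D3(BJ)/def2-SVP in the gas phase, in electronic energy, between the minima at the two ends of the path. On the same geometries the more reliable ωB97M-V/def2-TZVP gives this step a reaction energy of -67.2 kcal/mol.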